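Look first at what the forecaster could see: the structures, the bonds that change, the level and the medium. What it could not see was any number of the calculation. You get the same view: `CC[C:7]#[N+:8][N-:6]C.C/[CH:9]=[CH:4]\C=O>>CC[C:7]1=[N:8][N:6](C)[C@@H:4](C=O)[C@H:9]1C`. The step drawn here, read from left to right, is a 1,3-dipolar cycloaddition of a nitrile imine to an alkene. Partner A is `CC[C:7]#[N+:8][N-:6]C`, which bears N6, C7 and N8, and partner B is `C/[CH:9]=[CH:4]\C=O`, which bears C4 and C9.

Read the drawing with care. Two new bonds form, C7-C9 and N6-C4, and the product carries a ring of five atoms: C7, N8, N6, C4 and C9. An ethyl group stands on C7, a methyl group on N6, a methyl group on C9 and the aldehyde group on C4.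

What would you do with only that? The forecaster reasoned that partner A would be nucleophilic at both ends and that partner B would be electron-poor. It reasoned that the filled orbital of partner A would meet the empty orbital of partner B. The forecaster expected the filled orbital to be largest on C7 and the empty one to be largest on C9. It concluded that C7-C9 should be clearly the shorter of the two distances at the transition state. The forecaster judged that both distances would still be long next to the final bonds, and it concluded that the transition state should be early. How high should the climb be? The forecaster argued that a reactive dipole and an activated alkene should keep the barrier down, and it expected the methyl group on C9 and the cis double bond to raise it somewhat.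

Now turn to the calculation, geometry first. Take the carbon-carbon contact: the optimised structure has a C7-C9 distance of 2.26 Å at the transition state, and the forecast of 2.25 Å for C7-C9 was 0.01 Å too short, which counts as a hit. On the carbon-nitrogen side, the same structure shows an N6-C4 distance of 2.53 Å; the forecast of 2.50 Å for N6-C4 was 0.03 Å too short, which counts as a hit. Where are those distances heading? The path closes with a C7-C9 distance of 1.53 Å at the product end of the path and an N6-C4 distance of 1.46 Å.

Distances are one measure, and bonding is another. By bond order is meant the Wiberg bond order in the IAO basis, by charge the IAO charge, at B3LYP-D3(BJ)/def2-SVP. The new contacts come to a bond order of 0.29 for C7-C9 at the transition state and a bond order of 0.15 for N6-C4. For the bonds already in place, the same structure has a bond order of 2.06 for C7-N8, a bond order of 1.57 for C9-C4 and a bond order of 1.48 for N8-N6. How far is that along the road? C7-C9 has covered 28% of the way to its product bond order, and N6-C4 has covered 15% of the way to its product bond order. The two forming bonds have made 22% of their change in bond order on average. The blind forecast that the transition state would be early holds: the saddle point is early. Along the path the bonds change in one stage, with a synchronicity of 0.70 at the transition state.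

Which way does charge move between the partners? Partner A has given up 0.15 e of charge at the transition state, and partner B has taken up 0.15 e of charge at the transition state. And which orbital pair lies closer? The gap from the HOMO of partner A to the LUMO of partner B at B3LYP-D3(BJ)/def2-SVP, 3.9 eV, is smaller than the gap from the HOMO of partner B to the LUMO of partner A at B3LYP-D3(BJ)/def2-SVP, 6.7 eV.

Now you need energies. Unless something else is named, an energy here is an electronic energy at ωB97M-V/def2-TZVP on geometries from B3LYP-D3(BJ)/def2-SVP in the gas phase and a barrier is counted from the complex of the two partners. What does it cost to bend the two partners into their shapes? The electronic distortion energy of partner A at B3LYP-D3(BJ)/def2-SVP in the gas phase, 9.5 kcal/mol, is larger than that of partner B, 5.0 kcal/mol. Against that bill stands an electronic interaction energy of -16.8 kcal/mol between the two distorted partners at the transition state at B3LYP-D3(BJ)/def2-SVP in the gas phase. The whole path spans a reaction energy of -62.5 kcal/mol in electronic energy between the minima at the two ends of the path at ωB97M-V/def2-TZVP//B3LYP-D3(BJ)/def2-SVP in the gas phase.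

And the climb itself? The calculation gives a barrier of 7.4 kcal/mol in electronic energy above the complex of the two partners at ωB97M-V/def2-TZVP//B3LYP-D3(BJ)/def2-SVP in the gas phase. The blind forecast of 13.0 kcal/mol for the barrier in electronic energy above the complex of the two partners at ωB97M-V/def2-TZVP//B3LYP-D3(BJ)/def2-SVP in the gas phase was 5.6 kcal/mol too high.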